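The question is how high the barrier stands and what the transition state looks like in the step `C[S:7]C.CCC[C@@H:8](C)[F:3]>>CCC[C@H:8](C)[S+:7](C)C.[F-:3]`.

The forecaster pictured S7 reaching C8 from the side opposite F3 while C8-F3 stretched and S7-C8 formed. As drawn, from left to right, this step is a bimolecular alkylation of a sulfide by an alkyl halide to a sulfonium salt. Partner A is `C[S:7]C`, which bears S7, and partner B is `CCC[C@@H:8](C)[F:3]`, which bears F3 and C8. Read off the drawing, C8 carries a hydrogen, a methyl group, a propyl chain and F3, and S7 carries two methyl groups. In the product S7 carries three carbon groups and a formal positive charge, and F3 stands alone as a fluoride anion. Two neutral molecules thus give a pair of opposite charges. S7-C8 is the one bond that forms, and C8-F3 is the one bond that breaks.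

The forecaster reasoned that fluoride would be a poor leaving group. It thought that the carbon-fluorine bond would be short and strong and would have to stretch far before it let go. The forecaster argued that the methyl group and the propyl chain on C8 would hamper the approach of S7. It judged that a neutral sulfur would be only a moderately strong attacker. The forecaster reasoned that making charges from neutral partners should render the step strongly endergonic, and it assumed that the medium would help with those charges without making the step favourable. The forecaster inferred that the transition state should resemble the products. It pictured C8-F3 as largely broken there and S7-C8 as relatively well formed, and it concluded that the transition state would be late. The forecaster guessed one figure for the barrier and one for each of the two changing distances at the transition state.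

How do the frontier orbitals of the two partners stand at the outset? The calculation places the HOMO of partner A at -6.3 eV at B3LYP-D3(BJ)/ma-def2-SVP (with p functions on hydrogen) and the HOMO of partner B at -8.8 eV at B3LYP-D3(BJ)/ma-def2-SVP (with p functions on hydrogen). Alongside these lie the LUMO of partner A at 0.4 eV at B3LYP-D3(BJ)/ma-def2-SVP (with p functions on hydrogen) and the LUMO of partner B at 0.4 eV at B3LYP-D3(BJ)/ma-def2-SVP (with p functions on hydrogen). The gap from the HOMO of partner A to the LUMO of partner B at B3LYP-D3(BJ)/ma-def2-SVP (with p functions on hydrogen), 6.7 eV, is smaller than the gap from the HOMO of partner B to the LUMO of partner A at B3LYP-D3(BJ)/ma-def2-SVP (with p functions on hydrogen), 9.2 eV.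

What does the step cost? What follows is free energy (harmonic, 1 atm) at ωB97M-V/def2-TZVP on geometries from B3LYP-D3(BJ)/ma-def2-SVP (with p functions on hydrogen) in a conductor-like polarizable continuum model of acetonitrile wherever nothing else is named, with each barrier counted from the complex of the two partners; the geometries were optimised in that medium too. The path runs in one stage. The balance of the step is a reaction energy in free energy (harmonic, 1 atm) between the minima at the two ends of the path at ωB97M-V/def2-TZVP//B3LYP-D3(BJ)/ma-def2-SVP (with p functions on hydrogen) in a conductor-like polarizable continuum model of acetonitrile that comes to 19.1 kcal/mol. The climb itself comes out as a barrier of 41.1 kcal/mol in free energy (harmonic, 1 atm) above the complex of the two partners at ωB97M-V/def2-TZVP//B3LYP-D3(BJ)/ma-def2-SVP (with p functions on hydrogen) in a conductor-like polarizable continuum model of acetonitrile. The blind forecast of 38.0 kcal/mol for the barrier in free energy (harmonic, 1 atm) above the complex of the two partners at ωB97M-V/def2-TZVP//B3LYP-D3(BJ)/ma-def2-SVP (with p functions on hydrogen) in a conductor-like polarizable continuum model of acetonitrile came out 3.1 kcal/mol too low.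

What happens to the two changing bonds along this path? The bond that breaks starts the path as a C8-F3 distance of 1.43 Å at the reactant end of the path. The optimised saddle point then shows a C8-F3 distance of 2.19 Å at the transition state. The forecast of 2.05 Å for C8-F3 came out 0.14 Å too short, which counts as a hit. The same structure holds sulfur and carbon at an S7-C8 distance of 2.51 Å. For this contact, the forecast of 2.45 Å for S7-C8 came out 0.06 Å too short, which counts as a hit. The path ends with an S7-C8 distance of 1.86 Å at the product end of the path.

The electrons come next, and here the bond orders are of Wiberg's kind, in the IAO basis and the charges are IAO charges, at B3LYP-D3(BJ)/ma-def2-SVP (with p functions on hydrogen). The fluorine end of the step shows a charge of -0.39 e on F3 at the reactant end of the path and a charge of -0.82 e on F3 at the transition state. The sulfur end shows a charge of 0.04 e on S7 at the reactant end of the path and a charge of 0.27 e on S7 at the transition state. The carbon between them shows a charge of 0.20 e on C8 at the reactant end of the path and a charge of 0.13 e on C8 at the transition state.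

How far has each bond come at the saddle point? The computed structure has an S7-C8 bond order of 0.39 and a C8-F3 bond order of 0.21. Measured against the two ends of the path, S7-C8 has made 43% of its change in bond order, and C8-F3 has made 76% of its change in bond order. The two forming and breaking bonds have made 59% of their change in bond order on average. At the transition state, C8-F3 is further along than S7-C8. The blind forecast that the transition state would be late does not hold: the saddle point is central.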